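We begin at the reactant end of the path, with the intact ring of `C[N:4]1[C:1](=[O:5])[C:8](=O)[C:6](Oc2ccccc2)=[C:2]1C(F)(F)F` on the board. Let us walk round it. N4 carries a methyl group and is bonded to C1 and to C2. C1 holds O5 as a carbonyl oxygen and is bonded on to C8, which holds a carbonyl oxygen of its own. C8 is joined to C6, C6 carries a phenoxy group, and a ring double bond joins C6 to C2, which bears the trifluoromethyl group. All of this makes one five-membered ring, with two carbonyl groups side by side.

The step we want to follow is drawn like this: `C[N:4]1[C:1](=[O:5])[C:8](=O)[C:6](Oc2ccccc2)=[C:2]1C(F)(F)F>>C/[N:4]=[C:2](\C(F)(F)F)[C:6](Oc1ccccc1)=[C:8]=O.[C-:1]#[O+:5]`. The step drawn here, read from left to right, is a loss of carbon monoxide from a pyrrole-2,3-dione to an imidoylketene.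

Let us read the two sides against each other. Two bonds break, N4-C1 and C1-C8, and both of them belong to C1. C1 leaves the ring and takes O5 with it, as `[C-]#[O+]`. What stays behind is the open chain `C/[N:4]=[C:2](/[C:6](=[C:8]=O)Oc1ccccc1)C(F)(F)F`. In the drawing, N4-C2 rises to a double bond, C8-C6 rises to a double bond, C1-O5 rises to a triple bond, and C6-C2 drops to a single bond. C8 keeps its oxygen, N4 keeps its methyl group, the phenoxy group stays on C6, and the trifluoromethyl group stays on C2.

Two conventions go on the board. Energies are given in electronic energy at B3LYP-D3(BJ)/def2-SVP in the gas phase, unless something else is named, and a barrier is counted from the minimum at the reactant end of the path. The charges are IAO charges and the bond orders are of Wiberg's kind, in the IAO basis.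

With those in place, we take the path from the reactant end. Where does the transition state lie? The transition state comes at 62% of the stretch of the path in which the bonds change. There we look at C1 and its bonds to N4 and C8: 62% into the stretch of the path in which the bonds change, the electronic energy at B3LYP-D3(BJ)/def2-SVP in the gas phase stands at 49.9 kcal/mol above the minimum at the reactant end of the path; N4-C1 is 2.19 Å long (bond order 0.25), C1-C8 is 2.33 Å long (0.20).

How high does that saddle point stand? The calculation gives a barrier in electronic energy above the minimum at the reactant end of the path at B3LYP-D3(BJ)/def2-SVP in the gas phase that comes to 49.9 kcal/mol, and beside it stands a barrier in electronic energy above the minimum at the reactant end of the path at ωB97M-V/def2-TZVP//B3LYP-D3(BJ)/def2-SVP in the gas phase that comes to 47.4 kcal/mol.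

How far have the bond changes come at the transition state? Judged by how far the bond changes have come at the transition state, 78% on average (under 40% early, over 60% late), the transition state is late; the per cent of the stretch says where it lies on the way, which is another measure. Along the path the bonds change in one stage.

We turn again to C1, with N4 and C8 as the atoms to watch: 98% into the stretch of the path in which the bonds change, the electronic energy at B3LYP-D3(BJ)/def2-SVP in the gas phase stands at 47.1 kcal/mol above the minimum at the reactant end of the path; N4-C1 is 2.54 Å long (bond order 0.10), C1-C8 is 2.78 Å long (0.04).

At 98% of that stretch the path is not yet at its end: the energy there lies 4.2 kcal/mol above the minimum at the product end of the path. The whole step carries a 42.9 kcal/mol reaction energy in electronic energy between the minima at the two ends of the path at B3LYP-D3(BJ)/def2-SVP in the gas phase. With the geometries unchanged, a better level, ωB97M-V/def2-TZVP, gives this step a reaction energy of +34.2 kcal/mol.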